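The methyl member: `CO[C:8](=O)[CH-:6][N+:1](C)(C)[C@H:2](C)[CH:5]=[CH2:9]>>CO[C:8](=O)[C@H:6]([CH2:9]/[CH:5]=[CH:2]/C)[N:1](C)C`

The cyanomethyl member: `CO[C:8](=O)[CH-:6][N+:1](C)(C)[C@H:2](CC#N)[CH:5]=[CH2:9]>>CO[C:8](=O)[C@H:6]([CH2:9]/[CH:5]=[CH:2]/CC#N)[N:1](C)C`

As drawn, from left to right, either reaction is a [2,3]-sigmatropic rearrangement of an allylic sulfonium or ammonium ylide.

The single change between the two structures is the group on C2: a methyl group in the methyl member, a cyanomethyl group in the cyanomethyl member. That group sits directly on a reacting atom, as C2 is the carbon that loses its bond to nitrogen. Each reactant is an ammonium ylide. N1 carries a positive charge and two methyl groups, and it is bonded to C2 and to C6. C6 is the negatively charged carbon, and it bears one hydrogen and the methyl ester group, whose carbonyl carbon is C8. C2 also carries a hydrogen and the vinyl group made up of C5 and C9. In both members one bond forms, C9-C6, and one bond breaks, C2-N1. Within the allyl unit, C9-C5 drops to a single bond and C5-C2 rises to a double bond. The products are neutral tertiary amines that keep the methyl ester group. C6 now holds N1 with its two methyl groups, the ester group, a hydrogen and the methylene carbon C9. A trans double bond joins C5 and C2, and C2 keeps the group of its member. C2 is a stereocentre in each reactant, C6 in each product.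

Which barrier is the lower is said only for gaps over 1.0 kcal/mol; each structure is optimised at B3LYP-D3(BJ)/def2-SVP, and the harmonic frequencies are computed on it at the same level; the barriers are given at B3LYP-D3(BJ)/def2-SVP, in the gas phase, all of them; both members' barriers are counted from the reactant at its lowest located minimum; zero-point-corrected means that the zero-point energy of the harmonic vibrations is added to the electronic energy.

In electronic energy the barrier is 3.5 kcal/mol for the methyl member and 8.6 kcal/mol for the cyanomethyl member; between the two lies a gap of 5.1 kcal/mol, the methyl member being the lower.

In the zero-point-corrected energy the calculation gives 2.2 kcal/mol for the methyl member and 7.5 kcal/mol for the cyanomethyl member, a gap of 5.3 kcal/mol with the methyl member as the lower.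

Going from electronic energy to the zero-point-corrected energy, the barrier of the methyl member moves by -1.3 kcal/mol, that of the cyanomethyl member by -1.1 kcal/mol; the gap, the cyanomethyl member's barrier less the methyl member's, goes from +5.1 kcal/mol to +5.3 kcal/mol: a move of 0.2 kcal/mol.

With 30 pairs of 38 reactions of this class counted, a barrier's move has a median size of 0.9 kcal/mol, a gap's move one of 0.1 kcal/mol, and eight of ten gaps move by no more than 0.2 kcal/mol; taken over the 15 pairs whose gap is called in electronic energy: the same order in the zero-point-corrected energy in 14, the other order in none, too close to call in 1; the class's count takes in this pair too.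

As for a further pair of this class, take the gap in electronic energy as the estimate of the gap in the zero-point-corrected energy, usually to within 0.2 kcal/mol; against a gap's 0.1 kcal/mol, a barrier's own median move is 0.9 kcal/mol: twice as much or more; these numbers are on the change of the kind of energy alone, not on how true the harmonic treatment is.

With 0.2 kcal/mol, the move of this pair's gap lies within the allowance of 0.2 kcal/mol; the order of the two holds, with the methyl member the lower in electronic energy as in the zero-point-corrected energy.

How often such an estimate holds was counted on some computed cases of the class; for further cases it may hold less often.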